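What comes apart in `CC(C)(C)[C:7]1=[C:2](C#N)[C@@H:5]2O[C@H:1]1[CH:6]=[CH:8]2>>CC(C)(C)[C:7]#[C:2]C#N.o1[cH:5][cH:8][cH:6][cH:1]1`, and what sits at the atoms where it comes apart?

The step drawn here, read from left to right, is a retro-Diels-Alder loss of an alkyne from a 7-oxanorbornadiene to a furan.

Start with the groups at the reacting atoms. C7 carries a tert-butyl group and C2 carries a cyano group, and these two carbons share a double bond. The bridgehead carbons C1 and C5 each carry one hydrogen, and an oxygen atom bridges them. C1 is also bonded to C7 and C6, while C5 is also bonded to C2 and C8. C6 and C8 carry one hydrogen each and share the other double bond of the reactant. The reactant holds a six-membered carbon ring, C1, C7, C2, C5, C8 and C6, spanned by that oxygen. Two bonds break in the step: C5-C2 and C1-C7. The alkyne is a separate molecule in which C7-C2 is a triple bond, with the tert-butyl group on C7 and the cyano group on C2. In the other product, C5-C8 and C6-C1 each rise to a double bond and C8-C6 drops to a single bond, giving the five-membered furan ring, in which C1 and C5 each bear one hydrogen and are bonded to the oxygen.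

The two barriers told here count from the reactant at its lowest located minimum; in this class one molecule passes through the saddle point; all at B3LYP-D3(BJ)/def2-SVP in the gas phase, the geometries and harmonic frequencies too. Zero-point energy is what a molecule's vibrations keep at absolute zero; a barrier takes in its change from starting point to saddle point. -2.3 kcal/mol: that is the correction of this step, whose barrier is 31.5 kcal/mol in electronic energy and 29.2 kcal/mol with zero-point energy. Over 222 counted steps of the class: a median correction of -2.9 kcal/mol, -3.4 kcal/mol to -2.3 kcal/mol for four in five; this step's correction lies at the upper end of that range. Taking 2.9 kcal/mol off the electronic barrier of each of these steps gave the one with zero-point energy to within 0.6 kcal/mol in at least four cases in five: the margin to keep. Checked on this step itself: 28.6 kcal/mol from the rule, 29.2 kcal/mol from the calculation, a distance of 0.6 kcal/mol, inside the margin. This step's electronic barrier is better taken from ωB97M-V/def2-TZVP, which on the same geometries gives 39.0 kcal/mol.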